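Student: What can be said about the barrier of this ring closure before anything is computed for this molecule?

Tutor: Let us begin with what the drawings alone tell us. The starting material is `C=C(N)/[CH:3]=[CH:4]/[NH:6]CO`. Follow the chain: a terminal methylene carbon is doubly bonded to a carbon that carries an amino group, and that carbon is joined to C3. C3 is doubly bonded to C4, C4 is bonded to N6, and N6 carries one hydrogen and a hydroxymethyl group. The product is `C=C(N)[C@H:3]1[CH-:4][N@H+:6]1CO`. In it N6 is bonded to C3 as well as to C4, so a ring of three atoms has closed, made of C3, C4 and N6. The one new bond is N6-C3, which forms. In the same step C4-C3 drops to a single bond. As drawn, the product carries a formal negative charge on C4 and a formal positive charge on N6, while the starting material is drawn with neutral atoms throughout. The reacting atoms form a ring of three atoms at the transition state too.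

With the bond changes in hand we can look for relatives of this reaction. By what do they belong together, and over which of them do we count?

The members of the class share this much: N6-C3 forms, and C4-C3 and N6-C4 change their bond order, from one reactant molecule, in the RGD1 data set, computed anew at B3LYP-D3(BJ)/def2-SVP. Nothing else is shared by rule. The numbers of the class are counted over 33 of the reactions of this class from the RGD1 data set that we have computed anew, drawn by lot, each with a path of our own that joins its two ends.

Before we lean on such a collection, we have to fix what an energy means in this discussion: the level is ωB97M-V/def2-TZVP//B3LYP-D3(BJ)/def2-SVP in the gas phase and the energies are given in electronic energy, unless something else is named; a barrier is counted from the minimum at the reactant end of the path. How close does the collection come when it is asked about its own members? Taking them out one after another yields a mean absolute error of 12.5 kcal/mol for the card's own estimate of the barrier in electronic energy (the median of the other members), each member left out in turn. Counted another way, for 9% of the members the left-out estimate lies within two kcal/mol of the calculated barrier.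

Now to the anchor itself. The relatives have a median barrier of the class of 62.9 kcal/mol in electronic energy above the minimum at the reactant end of the path. Toward the upper end of the spread stands a 90th-percentile barrier of the class of 87.7 kcal/mol. The energy change from end to end is described by a median reaction energy of the class of 52.7 kcal/mol in electronic energy.

What does that say for our molecule? Here the class card's estimate of 62.7 kcal/mol for the barrier in electronic energy above the minimum at the reactant end of the path at ωB97M-V/def2-TZVP//B3LYP-D3(BJ)/def2-SVP in the gas phase, made without this reaction, came out 16.6 kcal/mol too low. For the molecule itself the calculation finds a 79.3 kcal/mol barrier in electronic energy above the minimum at the reactant end of the path at ωB97M-V/def2-TZVP//B3LYP-D3(BJ)/def2-SVP in the gas phase. The closed ring lies at a reaction energy of 64.9 kcal/mol in electronic energy between the minima at the two ends of the path at ωB97M-V/def2-TZVP//B3LYP-D3(BJ)/def2-SVP in the gas phase. As for the place of the saddle point along the path, the transition state is late.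

How close have N6 and C3 come at the top? Among the relatives we meet a median N6-C3 length of 1.84 Å at the transition states of the class and a 10th-percentile N6-C3 length of 1.74 Å. Carried over to our molecule, the class card's estimate of 1.85 Å for N6-C3 at the transition state, made without this reaction, came out 0.07 Å too long. The optimised saddle point has N6-C3 at 1.78 Å at the transition state.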